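This case starts from a limited view. The forecaster saw the two structures, the bonds that change, the level of theory, the medium and the question asked; it saw no number of the calculation, and nothing of the energies, lengths or bond orders discussed below. The reaction as drawn is `C=C[C:6](C(=O)OC)=[N+:2]=[N-:5].c1cc(C[C:1]#[CH:8])co1>>C=C[C@:6]1(C(=O)OC)[N:2]=[N:5][C:1](Cc2ccoc2)=[CH:8]1`. As drawn, from left to right, this step is a 1,3-dipolar cycloaddition of a diazo compound to an alkyne. Partner A is `C=C[C:6](=[N+:2]=[N-:5])C(=O)OC`, which bears N2, N5 and C6, and partner B is `[CH:8]#[C:1]Cc1ccoc1`, which bears C1 and C8.

Read from the drawing, C6 carries a vinyl group and a methyl ester group and is joined by a double bond to N2, which is joined in turn to the terminal nitrogen N5. In the alkyne, C8 is the terminal carbon with its hydrogen, and C1 carries a methylene group that leads to a furan ring. Two bonds form, C6-C8 and N5-C1, and they close a ring of five atoms: C6, N2, N5, C1 and C8. In the product C6-N2 drops to a single bond, and C8-C1 is drawn double where partner B has it triple. C6 then holds the vinyl group, the ester group, N2 and C8.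

The forecaster reasoned that the vinyl and ester groups on C6 would pull electron density from the diazo carbon and spread the dipole over a longer conjugated system. It concluded that this dipole would be less reactive than a bare diazoalkane. It judged the alkyne to be unactivated, with only a furylmethyl substituent to offer. The forecaster inferred from these two points one figure for the barrier above the complex of the two partners.

The forecaster reasoned that C6 would act as the nucleophilic end of the dipole and that terminal C8 would be the more electrophilic alkyne carbon. It expected C6-C8 to be the more advanced new bond. It expected N5-C1 to lag, and it guessed a length for each. The forecaster argued that ring formation with loss of a triple bond should be strongly downhill. It concluded that both new bonds should still be long relative to their final values at the transition state, and that this would be an early transition state.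

Turning to the calculation, the path comes first. The path runs in one stage. The carbon-carbon bond is the place to begin. The optimised transition state has C6-C8 measuring 2.23 Å at the transition state. The forecast of 2.20 Å for C6-C8 was 0.03 Å too short, which counts as a hit. The nitrogen-carbon bond comes next, with N5-C1 measuring 2.16 Å. The forecast of 2.55 Å for N5-C1 was 0.39 Å too long. At the other end of the path, the closed ring has C6-C8 measuring 1.50 Å at the product end of the path and N5-C1 measuring 1.44 Å.

Lengths give one view of the saddle point, and bond orders give another. Bond orders are Wiberg bond orders in the IAO basis and charges are IAO charges, at B3LYP-D3(BJ)/def2-SVP. How far have the bonds come? Among the bonds already present in the partners, the transition state has a C6-N2 bond order of 1.20 at the transition state, a C8-C1 bond order of 2.49 and an N2-N5 bond order of 2.27. For the new bonds, the bond order of C6-C8 at the transition state, 0.30, and that of N5-C1, 0.32, are about the same. The two forming bonds have made 30% of their change in bond order on average at the transition state, with a synchronicity of 1.00 at the transition state. The blind forecast that C6-C8 would be more advanced than N5-C1 does not hold. The blind forecast that the transition state would be early holds: this is an early transition state.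

The energy of the step remains. Unless something else is named, barriers are counted from the complex of the two partners and given in electronic energy, in the gas phase, at ωB97M-V/def2-TZVP//B3LYP-D3(BJ)/def2-SVP. The frontier orbitals of partner A are the HOMO of partner A at -6.1 eV at B3LYP-D3(BJ)/def2-SVP and the LUMO of partner A at -2.1 eV at B3LYP-D3(BJ)/def2-SVP. Partner B has the HOMO of partner B at -6.4 eV at B3LYP-D3(BJ)/def2-SVP and the LUMO of partner B at 0.1 eV at B3LYP-D3(BJ)/def2-SVP. Across the two partners, the gap from the HOMO of partner A to the LUMO of partner B at B3LYP-D3(BJ)/def2-SVP, 6.3 eV, is larger than the gap from the HOMO of partner B to the LUMO of partner A at B3LYP-D3(BJ)/def2-SVP, 4.3 eV. The shapes at the transition state have their price as well. The electronic distortion energy of partner A at B3LYP-D3(BJ)/def2-SVP in the gas phase, 23.0 kcal/mol, is larger than that of partner B, 10.3 kcal/mol. The 23.0 kcal/mol of electronic energy to distort partner A, the 10.3 kcal/mol of electronic energy to distort partner B and the electronic interaction energy of -18.2 kcal/mol between them add up to the barrier of 15.1 kcal/mol in electronic energy above the separated molecules at B3LYP-D3(BJ)/def2-SVP in the gas phase. Over the whole step, the calculation arrives at a reaction energy of -36.6 kcal/mol at ωB97M-V/def2-TZVP//B3LYP-D3(BJ)/def2-SVP in the gas phase, in electronic energy, between the minima at the two ends of the path. The climb to the transition state comes out as a 26.2 kcal/mol barrier at ωB97M-V/def2-TZVP//B3LYP-D3(BJ)/def2-SVP in the gas phase, in electronic energy, above the complex of the two partners. The blind forecast of 22.0 kcal/mol for the barrier in electronic energy above the complex of the two partners at ωB97M-V/def2-TZVP//B3LYP-D3(BJ)/def2-SVP in the gas phase was 4.2 kcal/mol too low.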